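`C[C:9](=[S:1])[O:7][c:6]1cccc(-c2ccc([N+](=O)[O-])cc2)c1`

Right, let's begin with the two bonds that matter at one carbon: C6-S1 has to form, and C6-O7 has to break. Here is the reaction as drawn, with labels on the reacting atoms: `C[C:9](=[S:1])[O:7][c:6]1cccc(-c2ccc([N+](=O)[O-])cc2)c1>>C[C:9]([S:1][c:6]1cccc(-c2ccc([N+](=O)[O-])cc2)c1)=[O:7]`. As drawn, from left to right, this step is a 1,3 shift of an aryl group from oxygen to sulfur in O-aryl thiono compounds.

Take a minute with the left-hand side. What is C6? It is a carbon of a benzene ring, and that ring also carries a nitrophenyl group. C6 is bonded to O7, O7 is bonded to C9, and C9 carries a methyl group and a double bond to S1.

Now look at the right-hand side. What has C6 got there? C6 is bonded to S1, S1 is bonded to C9, and C9 carries the same methyl group and a double bond to O7. So C9 keeps both O7 and S1 as neighbours. In the drawing, O7-C9 rises to a double bond and C9-S1 drops to a single bond. The nitrophenyl group and the methyl group keep their drawn bonds on both sides.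

The drawing tells you which atoms are joined to which. It gives you no distances and no energies, so from here on you need the calculation. Two conventions come along with it. The setting, unless another is named: electronic energy, B3LYP-D3(BJ)/def2-SVP, the gas phase, with a barrier measured from the minimum at the reactant end of the path. Also, by bond order is meant the Wiberg bond order in the IAO basis, by charge the IAO charge.

Now walk the path from the reactant end, and keep your eye on C6, with S1 and O7 as its two partners. The point at 4% of the stretch of the path in which the bonds change has an electronic energy at B3LYP-D3(BJ)/def2-SVP in the gas phase of 16.3 kcal/mol above the minimum at the reactant end of the path, with 2.59 Å for C6-S1 (bond order 0.07), 1.46 Å for C6-O7 (0.90).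

Where does the transition state lie? The transition state lies at 50% of the stretch of the path in which the bonds change.

And how high is it? The climb comes out as a 41.6 kcal/mol barrier above the minimum at the reactant end of the path, in electronic energy at B3LYP-D3(BJ)/def2-SVP in the gas phase. Beside it stands a 43.1 kcal/mol barrier above the minimum at the reactant end of the path, in electronic energy at ωB97M-V/def2-TZVP//B3LYP-D3(BJ)/def2-SVP in the gas phase.

Is this transition state early, central or late? Early or late is judged here by the bond orders: on average the two forming and breaking bonds have come 54% of their way at the transition state (early under 40%, late over 60%), which makes it central; the place on the way, in per cent of the stretch, is a second measure.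

Here is the overall shape of the profile. The path runs in one stage.

Go on along the path and return to C6, S1 and O7. The point at 77% of the stretch of the path in which the bonds change has an electronic energy at B3LYP-D3(BJ)/def2-SVP in the gas phase of 29.6 kcal/mol above the minimum at the reactant end of the path, with 2.11 Å for C6-S1 (bond order 0.86), 2.11 Å for C6-O7 (0.12). The path goes on beyond the point at 77% of that stretch: the energy there is still 40.2 kcal/mol above the minimum at the product end of the path. The step as a whole carries a reaction energy of -10.6 kcal/mol between the minima at the two ends of the path, in electronic energy at B3LYP-D3(BJ)/def2-SVP in the gas phase.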